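Start with what sits on the ring carbons in the drawing: `CC(=O)OC[C:5]1=[CH:9][CH:4]=[CH:1][C@:8]1(C)[CH:7]=O>>CC(=O)OC[C:5]1=[C:8](C)[C@@H:1]([CH:7]=O)[CH:4]=[CH:9]1`. Both sides show a five-membered carbon ring. On the left, C8 carries a methyl group and the formyl group, whose carbon is C7. One neighbour of C8 is C5, which carries the acetoxymethyl group. The other neighbour is C1, which carries a hydrogen. On the right, the formyl group sits on C1 and the methyl group stays on C8. The bond C7-C8 breaks and the new bond C7-C1 forms. In the drawing, C8-C5 rises to a double bond and C4-C9 rises to a double bond, while C1-C4 drops to a single bond and C9-C5 drops to a single bond.

The step drawn here, read from left to right, is a [1,5]-sigmatropic shift of an acyl group around a cyclopentadiene ring.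

The forecaster reasoned that a formyl group would be good at this kind of move. It pictured C7 bridging C8 and C1 above the ring at the transition state. The carbonyl pi system should overlap there with the pi system of the ring, and that overlap should give more help than an alkyl group could. The forecaster expected a lower barrier than for an alkyl shift, but it expected that a carbon-carbon sigma bond would still have to be largely broken at the transition state, so the barrier should not be trivially small. From the structures one would expect the transition state near the middle of the path. The forecaster expected C7-C8 to break and C7-C1 to form in concert, and it expected a single stage with no intermediate.

Now to the calculation. Unless something else is named, an energy here is an electronic energy at B3LYP-D3(BJ)/def2-SVP in the gas phase, and a barrier is counted from the minimum at the reactant end of the path. The bond orders are of Wiberg's kind, in the IAO basis.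

For C7 and its two ring neighbours, at 25% of the stretch of the path in which the bonds change the electronic energy at B3LYP-D3(BJ)/def2-SVP in the gas phase is 9.1 kcal/mol above the minimum at the reactant end of the path, with C7-C1 at 2.06 Å (bond order 0.19), C7-C8 at 1.67 Å (0.73).

Where does the transition state lie? The transition state lies at 39% of the stretch of the path in which the bonds change. The blind forecast that the transition state would be central holds: the two forming and breaking bonds have made 50% of their change in bond order at the transition state, on average: by that measure (under 40% early, over 60% late) it is central; where it lies on the way, in per cent of the stretch, is another measure.

Do C7-C8 and C7-C1 change together or one after the other? The blind forecast that the two bonds would change together along the path holds: along the path C7-C8 and C7-C1 change together. C7-C8 is half changed at 38% of the stretch of the path in which the bonds change, and C7-C1 is half changed at 40% of that stretch. On the shape of the path, the blind forecast that the path would run in one stage holds: along the path the bonds change in one stage.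

How high is the barrier? The calculation gives a 15.3 kcal/mol barrier in electronic energy above the minimum at the reactant end of the path at ωB97M-V/def2-TZVP//B3LYP-D3(BJ)/def2-SVP in the gas phase. The path's own figure is a 14.5 kcal/mol barrier in electronic energy above the minimum at the reactant end of the path at B3LYP-D3(BJ)/def2-SVP in the gas phase. The blind forecast of 19.0 kcal/mol for the barrier in electronic energy above the minimum at the reactant end of the path at B3LYP-D3(BJ)/def2-SVP in the gas phase lies 4.5 kcal/mol over the calculated value.

Now C7-C1 and C7-C8 again: at 75% of the stretch of the path in which the bonds change the electronic energy at B3LYP-D3(BJ)/def2-SVP in the gas phase is 5.1 kcal/mol above the minimum at the reactant end of the path, with C7-C1 at 1.58 Å (bond order 0.86), C7-C8 at 2.21 Å (0.11). The point at 75% of that stretch is not the path's end: its energy stands 4.0 kcal/mol above the minimum at the product end of the path. The step carries a reaction energy of 1.1 kcal/mol in electronic energy between the minima at the two ends of the path at B3LYP-D3(BJ)/def2-SVP in the gas phase.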